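The drawing holds everything needed to start: `C[C:4]([C-:2](C#N)[N+:7](c1ccc(F)cc1)=[CH2:1])=[O:9]>>C[C:4]1=[C:2](C#N)[N:7](c2ccc(F)cc2)[CH2:1][O:9]1`. On the left, C1 is a bare methylene end, joined by a double bond to N7. N7 carries the formal positive charge and a fluorophenyl ring. Its other neighbour, C2, carries the formal negative charge and the cyano group. C2 is bonded to C4, the carbonyl carbon, which bears a methyl group and the oxygen O9.

As drawn, from left to right, this step is a ring closure of an acyl azomethine ylide to a 4-oxazoline.

Which bonds have to change? The product is a five-membered ring holding one nitrogen and one oxygen. One new bond forms, C1-O9, between the methylene end and the carbonyl oxygen. Double bonds shift as well: N7-C1 drops to a single bond, C4-O9 drops to a single bond, and C2-C4 rises to a double bond. The formal charges of the left side are gone on the right.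

How close do the two ring-closing atoms stand at the saddle point? The calculation places C1-O9 at 2.06 Å at the transition state, then C1-O9 at 1.44 Å at the product end of the path.

Distance alone leaves open how much of the new bond exists there. Charges are IAO charges and bond orders are Wiberg bond orders in the IAO basis, at B3LYP-D3(BJ)/def2-SVP. C1-O9 stands at 32% of its change in bond order at the transition state, with a bond order of 0.36 for C1-O9. The neighbouring bonds of the chain show a bond order of 1.32 for C2-C4, a bond order of 1.42 for N7-C1 and a bond order of 1.47 for C4-O9.

What happens to the charge on the two atoms that meet? C1 carries -0.19 e on C1 at the reactant end of the path, and then -0.03 e on C1 at the transition state. O9 carries -0.47 e on O9 at the reactant end of the path, and then -0.44 e on O9 at the transition state.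

Where between the two ends does this structure lie, and does the path pause anywhere on the way? This is an early transition state, and along the path the bonds change in one stage.

How high is the climb, and where does it end? Energies are given in electronic energy with zero-point energy at ωB97X-D/def2-TZVP//B3LYP-D3(BJ)/def2-SVP in the gas phase and a barrier is counted from the minimum at the reactant end of the path, unless something else is named. Closing the ring costs a 6.2 kcal/mol barrier at ωB97X-D/def2-TZVP//B3LYP-D3(BJ)/def2-SVP in the gas phase, in electronic energy with zero-point energy, above the minimum at the reactant end of the path. The step ends with a reaction energy of -10.1 kcal/mol at ωB97X-D/def2-TZVP//B3LYP-D3(BJ)/def2-SVP in the gas phase, in electronic energy with zero-point energy, between the minima at the two ends of the path.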